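`CC(=O)N[C@]1(C)C[C@H:4]2[CH:2]=[CH:3][C@@H:5]1[N:1]=[N:9]2`

C4 and C5 are the two carbons that hold the azo unit N9-N1, and each carries one hydrogen. Next to C5 stands a quaternary carbon bearing an acetamido group and a methyl group; next to C4 stands a methylene carbon. The alkene carbons C2 and C3 link C4 and C5 on the other side. The step as drawn is `CC(=O)N[C@]1(C)C[C@H:4]2[CH:2]=[CH:3][C@@H:5]1[N:1]=[N:9]2>>CC(=O)N[C@]1(C)C[CH:4]=[CH:2][CH:3]=[CH:5]1.[N:9]#[N:1]`.

The step drawn here, read from left to right, is a retro-Diels-Alder loss of dinitrogen from the bicyclic adduct of an azine and an alkene.

C4-N9 and N1-C5 break. C4-C2 and C5-C3 rise to double bonds, C3-C2 drops to a single bond, and N9-N1 leaves as the triple bond of dinitrogen.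

The forecaster pictured a synchronous loss of dinitrogen, and it expected a barrier typical of such bicyclic azo compounds. The forecaster judged that the acetamido and methyl groups would have only a slight effect on that barrier. The forecaster reasoned that the new nitrogen-nitrogen triple bond and the new carbon-carbon pi bond should outweigh the two carbon-nitrogen single bonds lost, and it expected a strongly exothermic step.

For the energies, here the level is ωB97M-V/def2-TZVP//B3LYP-D3(BJ)/def2-SVP in the gas phase, energies are told in electronic energy and a barrier is measured from the minimum at the reactant end of the path, save where something else is named. The calculation places the saddle point at a 9.8 kcal/mol barrier in electronic energy above the minimum at the reactant end of the path at ωB97M-V/def2-TZVP//B3LYP-D3(BJ)/def2-SVP in the gas phase. The blind forecast of 30.0 kcal/mol for the barrier in electronic energy above the minimum at the reactant end of the path at ωB97M-V/def2-TZVP//B3LYP-D3(BJ)/def2-SVP in the gas phase was 20.2 kcal/mol too high.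

The same geometries can be taken to other levels. The barrier in electronic energy above the minimum at the reactant end of the path in the gas phase, always with the saddle point and the minima on both sides as optimised at B3LYP-D3(BJ)/def2-SVP, comes to 6.3 kcal/mol at B3LYP-D3(BJ)/def2-SVP, 9.9 kcal/mol at PBE0-D3(BJ)/def2-SVP, 11.3 kcal/mol at ωB97X-D/def2-SVP, 10.1 kcal/mol at ωB97X-D/def2-TZVP and 9.8 kcal/mol at ωB97M-V/def2-TZVP. Relative to the geometry's own level, in electronic energy in the gas phase, the change from B3LYP-D3(BJ)/def2-SVP to PBE0-D3(BJ)/def2-SVP//B3LYP-D3(BJ)/def2-SVP raises the barrier, counted from the minimum at the reactant end of the path, by 3.6 kcal/mol. Likewise, in electronic energy in the gas phase, the change from B3LYP-D3(BJ)/def2-SVP to ωB97X-D/def2-SVP//B3LYP-D3(BJ)/def2-SVP raises the barrier, counted from the minimum at the reactant end of the path, by 5.0 kcal/mol. In the same comparison, in electronic energy in the gas phase, the change from B3LYP-D3(BJ)/def2-SVP to ωB97X-D/def2-TZVP//B3LYP-D3(BJ)/def2-SVP raises the barrier, counted from the minimum at the reactant end of the path, by 3.8 kcal/mol.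

Solvent comes last. For acetonitrile, going from the gas phase to a conductor-like polarizable continuum model of acetonitrile at B3LYP-D3(BJ)/def2-SVP, in electronic energy, raises the barrier, counted from the minimum at the reactant end of the path, by 1.5 kcal/mol. With the other model of that solvent, going from the gas phase to the SMD (solvation model based on density) continuum model of acetonitrile at B3LYP-D3(BJ)/def2-SVP, in electronic energy, raises the barrier, counted from the minimum at the reactant end of the path, by 1.8 kcal/mol. For toluene, going from the gas phase to a conductor-like polarizable continuum model of toluene at B3LYP-D3(BJ)/def2-SVP, in electronic energy, moves the barrier, counted from the minimum at the reactant end of the path, by 0.9 kcal/mol: the two values count as about the same. With its other model, going from the gas phase to the SMD (solvation model based on density) continuum model of toluene at B3LYP-D3(BJ)/def2-SVP, in electronic energy, moves the barrier, counted from the minimum at the reactant end of the path, by 0.9 kcal/mol: the two values count as about the same.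

The step ends with a reaction energy that comes to -37.1 kcal/mol in electronic energy between the minima at the two ends of the path at B3LYP-D3(BJ)/def2-SVP in the gas phase. The calculation reaches a reaction energy that comes to -38.9 kcal/mol in electronic energy between the minima at the two ends of the path at ωB97M-V/def2-TZVP//B3LYP-D3(BJ)/def2-SVP in the gas phase. The blind forecast of -42.0 kcal/mol for the reaction energy in electronic energy between the minima at the two ends of the path at ωB97M-V/def2-TZVP//B3LYP-D3(BJ)/def2-SVP in the gas phase was 3.1 kcal/mol too low.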